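The bonds to settle here carry their atom labels in `COC(=O)[C:7]1=[C:5](c2ccc(C#N)cc2)[N:3](C)[C:8](=[O:2])[C:6]1=[O:1]>>COC(=O)[C:7](/[C:5](c1ccc(C#N)cc1)=[N:3]/C)=[C:6]=[O:1].[C-:8]#[O+:2]`. As drawn, from left to right, this step is a loss of carbon monoxide from a pyrrole-2,3-dione to an imidoylketene. Two bonds break, N3-C8 and C8-C6, and both are bonds to C8. No bond forms between atoms that stand apart in the reactant; the other drawn changes are changes of order between atoms that are joined on both sides.

The reactant is a five-membered ring of one nitrogen and four carbons. C8 stands between N3 and C6 and carries O2 as a carbonyl oxygen. C6, bonded to C7, carries O1 as a second carbonyl oxygen. C7 holds the methyl ester group and is double-bonded to C5. C5 carries a phenyl ring with a cyano group at its para position, and N3 carries a methyl group.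

The product side has two molecules. One is carbon monoxide, made of C8 and O2 alone, drawn with a negative formal charge on C8 and a positive formal charge on O2. C8-O2 rises to a triple bond. The other molecule is the open-chain imidoylketene. C6-C7 rises to a double bond, which puts C6 between C7 and O1 with a double bond on each side. C7-C5 drops to a single bond. N3-C5 rises to a double bond, and N3 has C5 and its methyl group as its two partners.

One set of geometries, optimised at B3LYP-D3(BJ)/def2-SVP, serves both levels; by reaction energy is meant the difference between the separate, relaxed molecules of the two sides; the energies are electronic, in the gas phase. At B3LYP-D3(BJ)/def2-SVP this step's reaction energy is 38.8 kcal/mol; at ωB97M-V/def2-TZVP it is 27.8 kcal/mol; the shift is -11.0 kcal/mol. Within the class, over 226 counted steps, the shift has its median at -10.5 kcal/mol; -11.2 kcal/mol to -9.6 kcal/mol holds eight of ten; this step, one of those counted, lies inside that span. With a further step of this class in hand, take 10.5 kcal/mol off its reaction energy at B3LYP-D3(BJ)/def2-SVP to estimate the one at ωB97M-V/def2-TZVP, allowing 0.9 kcal/mol (how far that span reaches from its median); that margin is on the change of level alone. For this step the rule yields 38.8 kcal/mol less 10.5 kcal/mol, that is 28.3 kcal/mol, where ωB97M-V/def2-TZVP gives 27.8 kcal/mol, 0.5 kcal/mol away, inside the margin.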